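Two bonds have to be broken in `COc1ccc(-[n:8]2[n:1][cH:6][n:4][n:2]2)cc1>>COc1ccc([N-:8][N+:1]#[CH:6])cc1.[N:4]#[N:2]`, C6-N4 and N8-N2, and no new bond has to be made. The ring of `COc1ccc(-[n:8]2[n:1][cH:6][n:4][n:2]2)cc1` is a tetrazole of four nitrogen atoms and one carbon atom, and a walk around it runs N8, N1, C6, N4, N2 and back to N8. N8 carries the aryl ring, whose methoxy group stands para to it, and C6 carries the one hydrogen of the tetrazole. N8 has two nitrogen neighbours in the ring, N1 and N2, and C6 has two as well, N1 and N4. The adjacent pair N4 and N2 is the pair that leaves as `[N:4]#[N:2]`. To take that pair out, the ring has to be cut at both of its ends: on one side at C6-N4, on the other at N8-N2. The three ring atoms that remain, N8, N1 and C6, stay joined in that order as an open chain on the aryl ring. This chain is `[CH:6]#[N+:1][N-:8]c1ccc(OC)cc1`, a nitrile imine: N8 bears the aryl ring and a formal negative charge, N1 bears a formal positive charge, and C6 keeps its hydrogen. As drawn, C6-N1 rises to a triple bond, and N2-N4 rises to the triple bond of dinitrogen. The two formal charges cancel, and the aryl ring and the methoxy group are drawn alike on both sides. One molecule thus becomes two. The drawn structures fix which atoms change partners; they leave open the sequence in which the two bonds give way, and this discussion leaves it open as well. The question now is how high the saddle point of this one step lies.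

Energies are electronic, at B3LYP-D3(BJ)/def2-SVP; the barrier is counted from the minimum at the reactant end of the path; each number in a solvent rests on single points at the gas-phase geometries and is set against the gas phase; 0.5 kcal/mol or less counts as about the same. For this step the calculation gives a barrier of 41.2 kcal/mol in the gas phase. In the conductor-like model acetonitrile raises the barrier by 1.9 kcal/mol and toluene raises it by 1.1 kcal/mol. In SMD acetonitrile raises the barrier by 3.4 kcal/mol and toluene raises it by 2.7 kcal/mol. The two continuum models part most for toluene: SMD gives a barrier 1.6 kcal/mol higher than the conductor-like model. By charge is meant the IAO charge. The labelled atoms are N8, N1, C6, N4 and N2, the ring atoms of the tetrazole as drawn; at them C6-N4 and N8-N2 break, and C6-N1 and N2-N4 rise to triple bonds. The labelled atoms bear 0.42 e less charge, whatever its sign, at the transition state than at the reactant end of the path. Of every 100 steps computed alike whose labelled atoms bear over 0.10 e less charge, signs aside, at the transition state, acetonitrile in the conductor-like model lowers the barrier in 31, leaves it about the same in 35 and raises it in 34: this step is one of the 34 with the higher barrier; in SMD acetonitrile raises this step's barrier.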